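`COC(=O)[C:9]#[N+:6][S-:7].[CH2:2]=[CH2:8]`

Which groups sit at the reacting atoms? A methyl ester group sits on C9, and C9 is bonded to N6, which carries S7 at the end of the chain. N6 bears a formal positive charge and S7 a formal negative charge. C2 and C8, joined by a double bond, each carry two hydrogens.

What is the reaction as drawn? It is `COC(=O)[C:9]#[N+:6][S-:7].[CH2:2]=[CH2:8]>>COC(=O)[C:9]1=[N:6][S:7][CH2:8][CH2:2]1`. The step drawn here, read from left to right, is a 1,3-dipolar cycloaddition of a nitrile sulfide to an alkene.

What stands on each side? The left side holds the nitrile sulfide and ethene. The right side holds one molecule, a ring of five atoms with sulfur bonded to nitrogen.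

Which bonds differ between the sides? C9-C2 is a new bond, and S7-C8 is a new bond. C2-C8 drops to a single bond. C9-N6 is drawn triple on the left and double on the right. The right side carries no formal charge on N6 or S7.

Both levels are run on one set of geometries, from B3LYP-D3(BJ)/def2-SVP; all energies are electronic energies in the gas phase; a reaction energy is the difference between the separate, relaxed molecules of the two sides. At M06-2X/def2-TZVP this step's reaction energy is -55.4 kcal/mol; at ωB97M-V/def2-TZVP it is -59.9 kcal/mol; that is a shift of -4.5 kcal/mol. Over 792 counted steps of this class, the same change of level shifts the reaction energy by -6.0 kcal/mol in the median, by -6.6 kcal/mol to -5.3 kcal/mol in eight of ten; among those counted, this step lies over that span. For a further step of this class, the estimate of the reaction energy at ωB97M-V/def2-TZVP is the value at M06-2X/def2-TZVP less 6.0 kcal/mol, give or take 0.7 kcal/mol (how far the span above reaches from its median); what the margin covers is the shift's spread among the counted steps, not the error of either level. This step by the rule: -55.4 kcal/mol less 6.0 kcal/mol comes to -61.4 kcal/mol; at ωB97M-V/def2-TZVP the calculation gives -59.9 kcal/mol, 1.5 kcal/mol away, outside the margin.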